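Student: When methyl isocyanate `CN=C=O` meets the ketenimine `C=C=N`, how does the ring of `[H]/N=C1/CC(=O)N1C` get made, and how high is the climb?

Tutor: Start with what the drawings show. In the labelled isocyanate, `C[N:8]=[C:6]=O`, the carbon C6 stands between an oxygen and the nitrogen N8, and N8 carries a methyl group. In the labelled ketenimine, `N=[C:3]=[CH2:2]`, C2 is a terminal methylene carbon, and C3 is the central carbon, doubly bonded to C2 on one side and to a nitrogen bearing one hydrogen on the other. In the product, C6-C2 forms and N8-C3 forms. C2-C3 drops to a single bond, and N8-C6 drops to a single bond. The carbonyl oxygen stays on C6, and the imine nitrogen stays outside the ring on C3. The reacting atoms make a ring of four atoms at the transition state.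

Now, what would somebody say who sees only these drawings? A forecaster reasoned that the nitrogen lone pair of the ketenimine pushes electron density onto C2, and it thought that C3 is the poor site of that partner. It reasoned that C6 is the electrophilic centre of the isocyanate, while N8 was thought to be a weak nucleophile. The attack of C2 on C6 was therefore expected to come before the closure of N8 onto C3. The forecaster pictured a single transition state but expected the two bonds to be made in clearly separate stages. The forecaster judged the polarities of the partners to be well paired, so it expected a barrier that is easy to cross. The transition state should, in the forecaster's view, sit in the middle of the path.

Now let us walk the computed path. Two conventions come in here: energies are given in electronic energy at B3LYP-D3(BJ)/def2-SVP in the gas phase, unless something else is named, and a barrier is counted from the complex of the two partners, and bond orders are Wiberg bond orders in the IAO basis.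

Look at the top of the energy profile and ask where the four ring atoms stand there: at 37% of the stretch of the path in which the bonds change the electronic energy at B3LYP-D3(BJ)/def2-SVP in the gas phase is 29.5 kcal/mol above the complex of the two partners, with C6-C2 at 1.78 Å (bond order 0.57), N8-C3 at 2.47 Å (0.06). As for the location of this point, the blind forecast that the transition state would be central does not hold: judged by how far the bond changes have come, the transition state is early.

The height of the climb comes out as a 29.5 kcal/mol barrier in electronic energy above the complex of the two partners at B3LYP-D3(BJ)/def2-SVP in the gas phase. A second functional on the same geometry yields a 28.8 kcal/mol barrier in electronic energy above the complex of the two partners at ωB97M-V/def2-TZVP//B3LYP-D3(BJ)/def2-SVP in the gas phase. The blind forecast of 14.0 kcal/mol for the barrier in electronic energy above the complex of the two partners at B3LYP-D3(BJ)/def2-SVP in the gas phase lies 15.5 kcal/mol under the calculated value.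

Next, keep your eye on the nitrogen end of the ring and go to the product end of the path, where at 98% of the stretch of the path in which the bonds change the electronic energy at B3LYP-D3(BJ)/def2-SVP in the gas phase is 9.4 kcal/mol below the complex of the two partners, with C6-C2 at 1.52 Å (bond order 0.94), N8-C3 at 1.59 Å (0.92).

What remains is the timing of the two new bonds. On the sequence: the blind forecast that C6-C2 would change before N8-C3 along the path holds: along the path N8-C3 lags behind C6-C2. Regarding the number of stages, the forecast that the path would run in two stages does not hold: the path runs in one stage.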